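Let us put the starting material on the board: `C[C@@:7]1(c2ccc(C#N)cc2)[CH2:8][CH:6]=[N:9]1`. It is a four-membered ring of C7, C8, C6 and N9. C7 carries a methyl group and a phenyl ring with a cyano group at its para position, and it is bonded to N9 and C8 within the ring. C8 is a methylene group between C7 and C6. C6 carries one hydrogen and is joined to N9 by the ring's double bond. Now we write the whole step as drawn: `C[C@@:7]1(c2ccc(C#N)cc2)[CH2:8][CH:6]=[N:9]1>>C/[C:7](c1ccc(C#N)cc1)=[N:9]\[CH:6]=[CH2:8]`. As drawn, from left to right, this step is a four-electron ring opening of a 1-azetine.

We read the two sides against each other. C8-C7 breaks. The ring is gone on the right, and a chain runs from the methylene end C8 through C6 and N9 to C7. C8-C6 rises to a double bond. N9-C7 rises to a double bond. C6-N9 drops to a single bond.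

That leaves us with some open questions. How far has the breaking bond stretched at the transition state? How much of the redrawn bonding is in place there? Do the two carbons that part company take up charge? And how much free energy does it all take?

We begin with the breaking bond, where the calculation has C8-C7 measuring 1.57 Å at the reactant end of the path and C8-C7 measuring 2.16 Å at the transition state. For the bookkeeping on bonding, the bond orders are of Wiberg's kind, in the IAO basis and the charges are IAO charges, at B3LYP-D3(BJ)/def2-SVP. On that scale, the optimised structure has a C8-C7 bond order of 0.52 at the transition state, and C8-C7 stands at 49% of its change in bond order. Now we turn to the other bonds on our list, and here the transition state carries a C8-C6 bond order of 1.31, an N9-C7 bond order of 1.24 and a C6-N9 bond order of 1.63. Where does that place the structure along the path? This is a central transition state, and the path has a single stage.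

Next we look at the two carbons of the breaking bond, each at both points. The methylene carbon has -0.29 e on C8 at the reactant end of the path and -0.36 e on C8 at the transition state. Its former partner has 0.15 e on C7 at the reactant end of the path and 0.19 e on C7 at the transition state.

How high is the climb to this structure? We fix our convention here: energies are given in free energy (harmonic, 1 atm) at ωB97M-V/def2-TZVP//B3LYP-D3(BJ)/def2-SVP in the gas phase, unless something else is named, and a barrier is counted from the minimum at the reactant end of the path. The calculation finds a 35.0 kcal/mol barrier in free energy (harmonic, 1 atm) above the minimum at the reactant end of the path at ωB97M-V/def2-TZVP//B3LYP-D3(BJ)/def2-SVP in the gas phase. And where does the step end? For the open-chain product on the right of the board, we have a reaction energy in free energy (harmonic, 1 atm) between the minima at the two ends of the path at ωB97M-V/def2-TZVP//B3LYP-D3(BJ)/def2-SVP in the gas phase that comes to -6.0 kcal/mol.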